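What could the forecaster see? It had the structures, the bonds that change and the question, and it had no number of the calculation. The step runs `CO[B:4](OC)[CH2:7][C:1](c1cccc(F)c1)=[O:9]>>CO[B:4](OC)[O:9][C:1](c1cccc(F)c1)=[CH2:7]`. The step drawn here, read from left to right, is a 1,3-shift of boron from carbon to oxygen in an alpha-boryl ketone.

Read the drawing before anything else. On the left, B4 carries two methoxy groups and is bonded to C7, the methylene carbon attached to the carbonyl carbon C1. C1 also bears O9 and an aryl ring with a meta fluorine. On the right, B4 sits on O9 and C7 is a terminal methylene. So B4-O9 forms and B4-C7 breaks, while in the same step C1-O9 drops to a single bond and C7-C1 rises to a double bond.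

What can be inferred from that alone? The forecaster pictured B4, C7, C1 and O9 closing a cyclic transition state. It reasoned that the carbonyl oxygen would donate a lone pair into the empty p orbital on boron as B4-C7 stretched. The forecaster judged that the barrier would depend on the cyclic arrangement and on the electrophilicity of boron. It argued that lone pairs on the methoxy oxygens would weaken the Lewis acidity of boron and raise the barrier. The forecaster thought that the aryl ring would stabilise the developing double bond, and that the meta fluorine would lower the barrier slightly. It concluded that the ring geometry would force B4-O9 and B4-C7 to be comparably stretched, and that the transition state would stand in the middle of the path.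

The calculation can now be questioned. Is there one saddle point between the two ends? The path has a single stage, and its saddle point has a single imaginary frequency of 502i cm-1.

How high does it lie? The setting, unless another is named: free energy (harmonic, 1 M), ωB97X-D/def2-SVP//B3LYP-D3(BJ)/def2-SVP, the gas phase, with a barrier measured from the reactant at its lowest located minimum. The two ends of the path are separated by a reaction energy of -8.9 kcal/mol at ωB97X-D/def2-SVP//B3LYP-D3(BJ)/def2-SVP in the gas phase, in free energy (harmonic, 1 M), between the reactant and the product, each at its lowest located minimum. Does a continuum medium move the climb? At B3LYP-D3(BJ)/def2-SVP, in electronic energy, the SMD (solvation model based on density) continuum model of acetonitrile in place of the gas phase lowers the barrier, counted from the reactant at its lowest located minimum, by 1.2 kcal/mol. At B3LYP-D3(BJ)/def2-SVP, in electronic energy, the SMD (solvation model based on density) continuum model of toluene in place of the gas phase moves the barrier, counted from the reactant at its lowest located minimum, by 0.4 kcal/mol: the two values count as about the same. The free-energy climb in the gas phase is the next thing to settle. Level after level on the same structures (the saddle point and the minima on both sides, from B3LYP-D3(BJ)/def2-SVP), the barrier in free energy (harmonic, 1 M) above the reactant at its lowest located minimum in the gas phase reads 26.4 kcal/mol at B3LYP-D3(BJ)/def2-SVP, 27.1 kcal/mol at B3LYP-D3(BJ)/def2-TZVP, 23.8 kcal/mol at PBE0-D3(BJ)/def2-SVP, 23.7 kcal/mol at PBE0-D3(BJ)/def2-TZVP and 26.2 kcal/mol at ωB97X-D/def2-SVP. The blind forecast of 25.0 kcal/mol for the barrier in free energy (harmonic, 1 M) above the reactant at its lowest located minimum at ωB97X-D/def2-SVP//B3LYP-D3(BJ)/def2-SVP in the gas phase turned out 1.2 kcal/mol too low, which counts as a hit.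

What do the two bonds look like at the top of that climb? For the bond being made, the optimised structures have a B4-O9 distance of 1.39 Å at the product end of the path and a B4-O9 distance of 1.60 Å at the transition state. The forecast of 1.85 Å for B4-O9 turned out 0.25 Å too long. The bond being broken starts from a B4-C7 distance of 1.59 Å at the reactant end of the path and reaches a B4-C7 distance of 1.86 Å at the transition state. The forecast of 2.05 Å for B4-C7 turned out 0.19 Å too long.

Lengths alone leave open how far each bond has come. Charges are IAO charges and bond orders are Wiberg bond orders in the IAO basis, at B3LYP-D3(BJ)/def2-SVP. The saddle point carries B4-O9 with a bond order of 0.62 at the transition state and B4-C7 with a bond order of 0.54. Within the ketone unit, the computed structure has C7-C1 with a bond order of 1.27 and C1-O9 with a bond order of 1.34. What share of the motion falls on each bond in the mode that crosses the saddle point? B4-O9 makes up 31% of the stretching of the two forming and breaking bonds in the imaginary mode, and B4-C7 makes up 69% of the stretching of the two forming and breaking bonds in the imaginary mode. In terms of progress, B4-O9 stands at 60% of its change in bond order at the transition state, and B4-C7 stands at 43% of its change in bond order. On average the two forming and breaking bonds stand at 52% of their change in bond order, with a synchronicity of 0.83 at the transition state. The blind forecast that the transition state would be central holds: this is a central transition state.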